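Which bonds have to be made and broken in `C=CC[N+:6](=[CH2:5])[O-:7].O=C[CH:3]=[CH2:1]>>C=CC[N:6]1[CH2:5][C@@H:3](C=O)[CH2:1][O:7]1`?

The step drawn here, read from left to right, is a 1,3-dipolar cycloaddition of a nitrone to an alkene.

Two bonds form: C5-C3 and O7-C1. None breaks as drawn. C5-N6 drops to a single bond, and C3-C1 drops to a single bond.

What do the two molecules bring to these bonds? One partner, `C=CC[N+:6](=[CH2:5])[O-:7]`, is the nitrone. Its nitrogen, N6, carries the positive formal charge and three substituents: O7, which carries the negative formal charge; the methylene carbon C5, joined to N6 by a double bond; and an allyl group, whose own carbon-carbon double bond takes no part in the changes drawn. The other partner, `[CH2:1]=[CH:3]C=O`, is the alkene. C1 is its unsubstituted methylene end, and C3, the other alkene carbon, bears one hydrogen and a formyl group.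

Which atom meets which? The two ends of the nitrone, C5 and O7, take up the new bonds. C5 meets C3, the carbon with the formyl group, and O7 meets C1, the methylene end.

What is new in the product? `C=CC[N:6]1[CH2:5][C@@H:3](C=O)[CH2:1][O:7]1` holds a saturated ring of five atoms, closed by the two new bonds, and it has lost both formal charges. The allyl group remains on the ring nitrogen, and C3 is now a stereocentre that bears the formyl group.

What shape does the calculation find at the saddle point? The reacting atoms there form a ring of five atoms, and the shape is endo, with the formyl group s-cis to the reacting C3-C1 double bond.

Barriers from the complex of the two partners, in electronic energy, in the gas phase, on geometries optimised at B3LYP-D3(BJ)/def2-SVP. A complex of the two molecules lies 9.9 kcal/mol below them at B3LYP-D3(BJ)/def2-SVP, and the saddle point 1.6 kcal/mol below them: counted from the separated molecules the barrier would be negative, so the barriers here count from the complex. The depth of the complex is no sharp number here: in a double-zeta basis close partners borrow each other's basis functions, and that lowers both the complex and the transition state by a few kcal/mol against the separated molecules.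

+1.2 kcal/mol: by so much this step's barrier moves from B3LYP-D3(BJ)/def2-SVP, 8.3 kcal/mol, to ωB97M-V/def2-TZVP, 9.5 kcal/mol. In its class, 386 steps computed alike, the same change comes to +2.8 kcal/mol in the median and to between +1.4 kcal/mol and +4.1 kcal/mol in eight of ten: this step lies under the lower end of that span. Add the class's median to a barrier at B3LYP-D3(BJ)/def2-SVP: in eight of ten or more of these steps the sum lay within 1.4 kcal/mol of the barrier at ωB97M-V/def2-TZVP; on a next step of the class allow for as much. This step's own sum, 11.1 kcal/mol, misses its barrier at ωB97M-V/def2-TZVP by 1.6 kcal/mol: more than the allowance; without the median added the miss is 1.2 kcal/mol; this step is one of the 386 steps counted.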